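In `C=C[C:1]#[N+:9][O-:2].CO[C@@H](C)[CH:3]=[O:4]>>C=C[C:1]1=[N:9][O:2][C@H:3]([C@H](C)OC)[O:4]1` two bonds have to be made, C1-O4 and O2-C3, while C1-N9 drops to a double bond and O4-C3 drops to a single bond. The atoms of these last two bonds stay joined in the product as drawn.

The step drawn here, read from left to right, is a 1,3-dipolar cycloaddition of a nitrile oxide to a carbonyl group.

The nitrile oxide `C=C[C:1]#[N+:9][O-:2]` brings three reacting atoms in a row: C1, N9 and O2. C1 is triple-bonded to N9, N9 carries the formal positive charge, and O2, bonded to N9 alone, carries the formal negative charge. Beyond these atoms, C1 bears a vinyl group, whose carbon-carbon double bond is drawn unchanged on both sides of the reaction. C1 carries no hydrogen.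

The carbonyl partner `CO[C@@H](C)[CH:3]=[O:4]` is an aldehyde. Its C3 carries one hydrogen, the double bond to O4 and a single bond to a neighbouring carbon. That neighbouring carbon is a stereocentre and bears a methoxy group, a methyl group and a hydrogen. It stands outside the reacting atoms, and its substituents are the same on both sides of the drawn reaction.

The product `C=C[C:1]1=[N:9][O:2][C@H:3]([C@H](C)OC)[O:4]1` holds a new five-membered ring, running from C1 through N9, O2, C3 and O4 back to C1. In this ring O4 bridges C1 and C3, and O2 links N9 to C3. C1 now bears the vinyl group, O4 and a double bond to N9. C3 bears O2, O4, its hydrogen and the methoxy-bearing side chain, and it is drawn as a new stereocentre. N9 and O2 carry no formal charge in the product.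

Electronic energies in the gas phase, barriers from the separated molecules; both levels on geometries from B3LYP-D3(BJ)/def2-SVP. +2.3 kcal/mol: by so much this step's barrier moves from B3LYP-D3(BJ)/def2-SVP, 7.8 kcal/mol, to ωB97M-V/def2-TZVP, 10.1 kcal/mol. The 47 steps of its class computed alike show +2.2 kcal/mol in the median for that change, eight of ten between +1.5 kcal/mol and +3.0 kcal/mol: this step lies inside that span. The barrier at B3LYP-D3(BJ)/def2-SVP with the class's median added came within 0.8 kcal/mol of the barrier at ωB97M-V/def2-TZVP in eight of ten or more of these steps: allow for as much on a next step of the class. For this step the sum is 10.0 kcal/mol and the barrier at ωB97M-V/def2-TZVP 10.1 kcal/mol: 0.1 kcal/mol apart, within the allowance; with nothing added the two barriers lie 2.3 kcal/mol apart; this step is one of the 47 steps counted.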